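I start with the drawing: `C/[N+:2]([O-:5])=[CH:3]/C#N.FC(F)(F)[N:6]=[CH2:1]>>C[N:2]1[O:5][CH2:1][N:6](C(F)(F)F)[C@@H:3]1C#N`. On the first molecule, C3 carries a cyano group and one hydrogen and is double-bonded to N2. N2 carries a methyl group and a positive charge, and it also holds O5, which has the negative charge. On the second molecule, N6 carries a trifluoromethyl group and is double-bonded to C1, a methylene end. The product is a five-membered ring of N2, O5, C1, N6 and C3. Two bonds form, C3-N6 and O5-C1, while C3-N2 and N6-C1 each drop to a single bond. The step drawn here, read from left to right, is a 1,3-dipolar cycloaddition of a nitrone to an imine.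

As a bench chemist, I have two questions. How high is the barrier on the way to this ring? And how much does that figure depend on what we choose to call the barrier?

To put a figure on it: what follows is electronic energy at ωB97M-V/def2-TZVP on geometries from B3LYP-D3(BJ)/def2-SVP in the gas phase, with each barrier counted from the separated molecules, wherever nothing else is named. This step's numbers are for its exo transition state. For this step, the calculation gives a 13.2 kcal/mol barrier in electronic energy above the separated molecules at ωB97M-V/def2-TZVP//B3LYP-D3(BJ)/def2-SVP in the gas phase.

Now for the kind of energy. Zero-point energy is the vibrational energy a molecule keeps even at absolute zero. With that term included, the same saddle point has a 14.5 kcal/mol barrier in electronic energy with zero-point energy above the separated molecules at ωB97M-V/def2-TZVP//B3LYP-D3(BJ)/def2-SVP in the gas phase. Enthalpy comes next, with a 13.8 kcal/mol barrier in enthalpy above the separated molecules at ωB97M-V/def2-TZVP//B3LYP-D3(BJ)/def2-SVP in the gas phase. Moving to free energy, the step carries a 27.8 kcal/mol barrier in free energy (harmonic, 1 atm) above the separated molecules at ωB97M-V/def2-TZVP//B3LYP-D3(BJ)/def2-SVP in the gas phase. Another treatment of the low modes brings a 28.2 kcal/mol barrier in free energy (low modes after Grimme, 1 atm) above the separated molecules at ωB97M-V/def2-TZVP//B3LYP-D3(BJ)/def2-SVP in the gas phase. A different standard state brings a 25.9 kcal/mol barrier in free energy (harmonic, 1 M) above the separated molecules at ωB97M-V/def2-TZVP//B3LYP-D3(BJ)/def2-SVP in the gas phase. Making both choices at once leaves a 26.3 kcal/mol barrier in free energy (low modes after Grimme, 1 M) above the separated molecules at ωB97M-V/def2-TZVP//B3LYP-D3(BJ)/def2-SVP in the gas phase.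

Next, keep the structures and swap the method: level after level on the same structures (the saddle point and the minima on both sides, from B3LYP-D3(BJ)/def2-SVP), the barrier in electronic energy above the separated molecules in the gas phase reads 10.5 kcal/mol at B3LYP-D3(BJ)/def2-SVP, 8.5 kcal/mol at M06-2X/6-31G(d), 13.4 kcal/mol at M06-2X/def2-TZVP, 15.2 kcal/mol at ωB97X-D/6-311+G(d,p) and 13.2 kcal/mol at ωB97M-V/def2-TZVP. Taking these one at a time, in electronic energy in the gas phase, the change from B3LYP-D3(BJ)/def2-SVP to M06-2X/6-31G(d)//B3LYP-D3(BJ)/def2-SVP lowers the barrier, counted from the separated molecules, by 2.0 kcal/mol. Next, in electronic energy in the gas phase, the change from B3LYP-D3(BJ)/def2-SVP to M06-2X/def2-TZVP//B3LYP-D3(BJ)/def2-SVP raises the barrier, counted from the separated molecules, by 2.9 kcal/mol. Then, in electronic energy in the gas phase, the change from B3LYP-D3(BJ)/def2-SVP to ωB97X-D/6-311+G(d,p)//B3LYP-D3(BJ)/def2-SVP raises the barrier, counted from the separated molecules, by 4.7 kcal/mol.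

Last comes the medium, starting with acetonitrile: going from the gas phase to a conductor-like polarizable continuum model of acetonitrile at B3LYP-D3(BJ)/def2-SVP, in electronic energy, raises the barrier, counted from the separated molecules, by 3.1 kcal/mol. The second model gives this: going from the gas phase to the SMD (solvation model based on density) continuum model of acetonitrile at B3LYP-D3(BJ)/def2-SVP, in electronic energy, raises the barrier, counted from the separated molecules, by 1.9 kcal/mol. For toluene, going from the gas phase to a conductor-like polarizable continuum model of toluene at B3LYP-D3(BJ)/def2-SVP, in electronic energy, raises the barrier, counted from the separated molecules, by 1.6 kcal/mol. Finally, going from the gas phase to the SMD (solvation model based on density) continuum model of toluene at B3LYP-D3(BJ)/def2-SVP, in electronic energy, raises the barrier, counted from the separated molecules, by 1.1 kcal/mol.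

The step has a reaction energy that comes to -9.0 kcal/mol in electronic energy between the minima at the two ends of the path at B3LYP-D3(BJ)/def2-SVP in the gas phase. It also has a reaction energy that comes to -15.9 kcal/mol in electronic energy between the minima at the two ends of the path at ωB97M-V/def2-TZVP//B3LYP-D3(BJ)/def2-SVP in the gas phase.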